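`N#[C:1][CH2:6][NH:5][N:7]=O`

The bonds of this step change in a ring of four atoms at the saddle point, C1, C6, N5 and N7, and the reaction as drawn is `N#[C:1][CH2:6][NH:5][N:7]=O>>[NH:5]=[CH2:6].N#[C:1][N:7]=O`. A carbon-nitrogen bond forms, a carbon-carbon bond breaks, a nitrogen-nitrogen bond breaks and a carbon-nitrogen single bond becomes a double bond: this step and the other members of its class, steps that start from one molecule, taken from a public data set and computed anew, share this pattern of bonds. In the steps of one class the same bonds change and the same ones share an atom; the members have at most 9 non-hydrogen atoms.

The reactant `N#[C:1][CH2:6][NH:5][N:7]=O` is one open-chain nitrosamine with no partner beside it, and its drawing carries no formal charge. C1 is the carbon of a cyano group, bonded to a nitrogen that bears no label, and it has no hydrogen. C1 is also bonded to the methylene carbon C6, which bears two hydrogens. C6 is bonded to N5, which bears one hydrogen. N5 is bonded to N7, the nitrogen of a nitroso group, and N7 has a double bond to an oxygen that bears no label. C1 and N7 stand three bonds apart along this chain, and neither bears a hydrogen.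

The new bond N7-C1 forms between those two atoms. C6-C1 breaks, which takes the cyano group off C6, and N5-N7 breaks, which takes the nitroso group off N5. C6-N5 rises to a double bond. One molecule gives two: methanimine `[NH:5]=[CH2:6]` has nothing but hydrogens on C6 and N5, and nitrosyl cyanide `N#[C:1][N:7]=O` has the cyano carbon C1 bearing N7 where C6 stood.

The two barriers are taken from the minimum at the reactant end of the path; one level serves throughout, B3LYP-D3(BJ)/def2-SVP, for geometries and harmonic frequencies too; free energies are for an ideal gas at 1 atm, 298.15 K; in this class one molecule passes through the saddle point. The Gibbs free energy of activation is the electronic barrier plus the changes in zero-point energy and thermal enthalpy, plus the entropy term, which is minus the temperature times the change in entropy. -2.6 kcal/mol: that is the correction of this step, whose barrier is 67.7 kcal/mol in electronic energy and 65.1 kcal/mol in free energy. One molecule keeps its translation and nearly all its rotation: the entropy term alone comes to -0.1 kcal/mol. 55 of this class's steps give a median correction of -2.7 kcal/mol; their middle four fifths span -4.3 kcal/mol to -1.0 kcal/mol; the step told here lies inside that range. The rule to carry over: electronic barrier less 2.7 kcal/mol gives the barrier in free energy, within 1.7 kcal/mol for at least four in five counted steps. 67.7 kcal/mol less 2.7 kcal/mol leaves 65.0 kcal/mol; computed: 65.1 kcal/mol; the gap, 0.1 kcal/mol, lies inside the margin.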